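`[O:8]=[CH2:3].N/C=[N:4]\[CH:1]=O`

What happens to the barrier of this step when it is quoted in a different kind of energy, and what margin do I keep on a further step of the same sort?

Let us start with the ring of four atoms at the saddle point, C1, N4, C3 and O8, which holds every bond that changes in this reaction: `[O:8]=[CH2:3].N/C=[N:4]\[CH:1]=O>>N/C=[N:4]/[CH2:3][O:8][CH:1]=O`. In this step, as in every member of its class, a carbon-nitrogen bond forms, a carbon-oxygen bond forms, a carbon-nitrogen bond breaks and a carbon-oxygen double bond becomes a single bond; the members are steps that start from two molecules, all from a public data set and recomputed here. The sorting looks at the changing bonds and at which of them share an atom, at nothing beyond in the molecules; the members hold up to 10 non-hydrogen atoms.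

Now take the two molecules in turn. One is formaldehyde: C3 carries two hydrogens and a double bond to O8. The other is an open chain of five non-hydrogen atoms. At one end, an amino group sits on a carbon that bears one hydrogen and a double bond to N4. N4 carries a formyl group, and the carbon of that group, C1, bears one hydrogen and a doubly bonded oxygen. N4 has no hydrogen of its own.

Four bond changes connect these molecules. The C1-N4 bond breaks, and the new C3-N4 bond forms at the same nitrogen. The new C1-O8 bond forms at the oxygen of formaldehyde, and C3-O8 drops to a single bond. In the product, N4 bears the methylene carbon C3 in place of the formyl group, and O8 joins C3 to C1, giving a formate ester.

The two barriers are taken from the separated molecules; one level serves throughout, B3LYP-D3(BJ)/def2-SVP, for geometries and harmonic frequencies too; free energies are for ideal gases at 1 atm each, 298.15 K; in this class two molecules meet at the saddle point. From electronic to Gibbs free energy a barrier adds three changes: zero-point energy, thermal enthalpy, and entropy times minus the temperature. This step's barrier is 21.0 kcal/mol in electronic energy and 35.4 kcal/mol in free energy: a correction of +14.4 kcal/mol. +12.9 kcal/mol is the entropy term by itself: where two molecules moved and turned freely, one unit does so at the saddle point, and the rest has become vibration. Four in five of 120 counted steps of the class show a correction from +11.8 kcal/mol to +15.4 kcal/mol, median +14.0 kcal/mol; this step's correction lies inside that range. On a further step of the class add 14.0 kcal/mol to the electronic barrier and keep a margin of 2.2 kcal/mol: that held in at least four of five counted steps. Applied here the rule yields 35.0 kcal/mol, the calculation 35.4 kcal/mol; that leaves 0.4 kcal/mol, which is inside the margin.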